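The bonds that must change in `C[C:7](=[S:3])[O:2][c:6]1ccc(-c2ccncc2)cc1>>C[C:7]([S:3][c:6]1ccc(-c2ccncc2)cc1)=[O:2]` are these: C6-S3 forms and C6-O2 breaks. The step drawn here, read from left to right, is a 1,3 shift of an aryl group from oxygen to sulfur in O-aryl thiono compounds. The two drawings show a further change around C7: O2-C7 rises to a double bond, and C7-S3 drops to a single bond. The pyridyl ring and the methyl group on C7 stand unchanged in both drawings.

How high is the saddle point between the two ends? And what does "the barrier" mean when one saddle point can carry several numbers?

A fixed convention has to come before any figure: energies are given in electronic energy at ωB97M-V/def2-TZVP//B3LYP-D3(BJ)/def2-SVP in the gas phase and a barrier is counted from the reactant at its lowest located minimum, unless something else is named. On that footing, the step has a barrier that comes to 43.3 kcal/mol in electronic energy above the reactant at its lowest located minimum at ωB97M-V/def2-TZVP//B3LYP-D3(BJ)/def2-SVP in the gas phase.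

What becomes of this figure when the energy is no longer the bare electronic one? Zero-point energy comes in with a barrier that comes to 41.6 kcal/mol in electronic energy with zero-point energy above the reactant at its lowest located minimum at ωB97M-V/def2-TZVP//B3LYP-D3(BJ)/def2-SVP in the gas phase. Enthalpy is the next kind, and the step shows a barrier that comes to 41.6 kcal/mol in enthalpy above the reactant at its lowest located minimum at ωB97M-V/def2-TZVP//B3LYP-D3(BJ)/def2-SVP in the gas phase. Free energy in its harmonic form gives a barrier that comes to 41.0 kcal/mol in free energy (harmonic, 1 atm) above the reactant at its lowest located minimum at ωB97M-V/def2-TZVP//B3LYP-D3(BJ)/def2-SVP in the gas phase.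

Does the treatment of the low modes move that value? The calculation arrives at a barrier that comes to 41.3 kcal/mol in free energy (low modes after Grimme, 1 atm) above the reactant at its lowest located minimum at ωB97M-V/def2-TZVP//B3LYP-D3(BJ)/def2-SVP in the gas phase.

One choice in the free energy remains open. The standard state of a free energy for a dissolved species is the fixed concentration at which that species is taken to be present. With this choice, the harmonic treatment yields a barrier that comes to 41.0 kcal/mol in free energy (harmonic, 1 M) above the reactant at its lowest located minimum at ωB97M-V/def2-TZVP//B3LYP-D3(BJ)/def2-SVP in the gas phase. Its companion is a barrier that comes to 41.3 kcal/mol in free energy (low modes after Grimme, 1 M) above the reactant at its lowest located minimum at ωB97M-V/def2-TZVP//B3LYP-D3(BJ)/def2-SVP in the gas phase.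

Now keep the geometries and change the method. What does each method make of the same three structures? With the saddle point and the minima on both sides kept as optimised at B3LYP-D3(BJ)/def2-SVP, the barrier in electronic energy above the reactant at its lowest located minimum in the gas phase comes to 41.1 kcal/mol at B3LYP-D3(BJ)/def2-SVP, 39.2 kcal/mol at B3LYP-D3(BJ)/def2-TZVP, 47.0 kcal/mol at M06-2X/6-31G(d), 43.3 kcal/mol at ωB97X-D/6-311+G(d,p) and 43.3 kcal/mol at ωB97M-V/def2-TZVP.

Each of these values can also be read against the method that produced the geometries. Set against B3LYP-D3(BJ)/def2-SVP, B3LYP-D3(BJ)/def2-TZVP//B3LYP-D3(BJ)/def2-SVP lowers the barrier, counted from the reactant at its lowest located minimum, by 1.9 kcal/mol; both barriers are in electronic energy in the gas phase. Set against B3LYP-D3(BJ)/def2-SVP, M06-2X/6-31G(d)//B3LYP-D3(BJ)/def2-SVP raises the barrier, counted from the reactant at its lowest located minimum, by 5.9 kcal/mol; both barriers are in electronic energy in the gas phase. Set against B3LYP-D3(BJ)/def2-SVP, ωB97X-D/6-311+G(d,p)//B3LYP-D3(BJ)/def2-SVP raises the barrier, counted from the reactant at its lowest located minimum, by 2.2 kcal/mol; both barriers are in electronic energy in the gas phase.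

What happens once a continuum surrounds the molecule? Two models of the polar medium come first. Going from the gas phase to a conductor-like polarizable continuum model of acetonitrile at B3LYP-D3(BJ)/def2-SVP, in electronic energy, moves the barrier, counted from the reactant at its lowest located minimum, by 0.1 kcal/mol: the two values count as about the same. Going from the gas phase to the SMD (solvation model based on density) continuum model of acetonitrile at B3LYP-D3(BJ)/def2-SVP, in electronic energy, moves the barrier, counted from the reactant at its lowest located minimum, by 0.2 kcal/mol: the two values count as about the same. The two models of the aromatic medium come next. Going from the gas phase to a conductor-like polarizable continuum model of toluene at B3LYP-D3(BJ)/def2-SVP, in electronic energy, moves the barrier, counted from the reactant at its lowest located minimum, by 0.1 kcal/mol: the two values count as about the same. Going from the gas phase to the SMD (solvation model based on density) continuum model of toluene at B3LYP-D3(BJ)/def2-SVP, in electronic energy, moves the barrier, counted from the reactant at its lowest located minimum, by 0.0 kcal/mol: the two values count as about the same.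

Where does the step lead, once the saddle point is passed? The path ends with a -10.9 kcal/mol reaction energy in electronic energy between the minima at the two ends of the path at B3LYP-D3(BJ)/def2-SVP in the gas phase. The step also shows a -11.8 kcal/mol reaction energy in electronic energy between the minima at the two ends of the path at ωB97M-V/def2-TZVP//B3LYP-D3(BJ)/def2-SVP in the gas phase.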